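`O=[C:8]=[CH:9]F.C1COC([CH:6]=[O:4])O1`

Both reactions use the same aldehyde, `[O:4]=[CH:6]C1OCCO1`, with its dioxolane ring on the carbonyl carbon, and both join it to a ketene to build a four-membered lactone ring. The atoms that react are also the same. In the ketene, C8 is the central carbon, which keeps its oxygen, and C9 is the end carbon. In the aldehyde, C6 is the carbonyl carbon and O4 is its oxygen. C9-C6 forms and C8-O4 forms. C9-C8 drops to a single bond, and C6-O4 drops to a single bond.

One thing is changed: the group on C9. The fluoro member starts from `O=[C:8]=[CH:9]F` and the chloro member from `O=[C:8]=[CH:9]Cl`. Nothing else on either partner is touched. The halogen sits directly on a reacting atom. C9 is one end of the new C9-C6 bond.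

Anyone planning to make these rings has a few plain questions. What does swapping fluorine for chlorine do to the barrier? Does the swap alter how far each new bond has come at the saddle point? Where does each reaction end?

Start with the barrier. Throughout, barriers are counted from the separated molecules; unless something else is named they are given in electronic energy, in the gas phase, at ωB97M-V/def2-TZVP//B3LYP-D3(BJ)/def2-SVP. For this pair of ketenes, going from the fluoro member to the chloro member raises the barrier in electronic energy above the separated molecules at ωB97M-V/def2-TZVP//B3LYP-D3(BJ)/def2-SVP in the gas phase by 5.8 kcal/mol, from 10.1 kcal/mol to 15.9 kcal/mol.

Now to the saddle points themselves, where the bond orders are of Wiberg's kind, in the IAO basis, at B3LYP-D3(BJ)/def2-SVP. Where on the path do they sit? In the calculation, the transition state is early in both members. The bond to ask about next is C9-C6, which grows from the carbon holding the halogen. Then comes C8-O4, on the other side of the forming ring. How far has each of them come, and how evenly do they change? The computed structures answer this: the two members are about the same in the mean share of their change in bond order that the two forming bonds have made, the share of its change in bond order that C9-C6 has made, the share of its change in bond order that C8-O4 has made and the synchronicity, all at the transition state.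

Now the product side. C9 and C6 are joined, C8 and O4 are joined, and the halogen stays on C9 in `O=C1O[C@@H](C2OCCO2)[C@@H]1F` and in `O=C1O[C@@H](C2OCCO2)[C@@H]1Cl`. For the whole step, the reaction energy in electronic energy between the separate, relaxed molecules of the two sides at ωB97M-V/def2-TZVP//B3LYP-D3(BJ)/def2-SVP in the gas phase for the fluoro member, -50.4 kcal/mol, is lower than that for the chloro member, -42.7 kcal/mol.

Back at the barriers, the barrier in electronic energy above the separated molecules at B3LYP-D3(BJ)/def2-SVP in the gas phase for the chloro member, 10.8 kcal/mol, is higher than that for the fluoro member, 5.8 kcal/mol.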